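`CC[C:6]#[N+:1][O-:4].CC/[CH:7]=[CH:9]/C=O`

Student: If a paper quotes one barrier for this cycloaddition, how far does that number depend on the level it was taken at?

Tutor: Start with the ring of atoms in which the bonds change. At the saddle point the reacting atoms C6, N1, O4, C7 and C9 form a ring of five, with the aldehyde's carbonyl group s-trans to the reacting C7-C9 double bond. Three of them come from `CC[C:6]#[N+:1][O-:4]`, where C6 carries an ethyl group and is triply bonded to the positively charged N1, which in turn holds the negatively charged O4. The other two come from `CC/[CH:7]=[CH:9]/C=O`, where C7 bears an ethyl group and C9 bears the aldehyde group. Two bonds form: C6-C9 is a new bond, and O4-C7 closes the ring. Within the partners, C6-N1 drops to a double bond and C9-C7 drops to a single bond. The result is `CC[C:6]1=[N:1][O:4][C@@H:7](CC)[C@@H:9]1C=O`.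

The saddle point and the minima on both sides were optimised at B3LYP-D3(BJ)/def2-SVP in the gas phase, and every other level is a single point on those structures. Before any value, the convention: energies are given in electronic energy at B3LYP-D3(BJ)/def2-SVP in the gas phase, unless something else is named, and a barrier is counted from the separated molecules.

What does each change of level do to the barrier? How many kilocalories lie between one level and another? Take the levels by name, beginning with the one that keeps the geometry's own functional. In the calculation, going from B3LYP-D3(BJ)/def2-SVP to B3LYP-D3(BJ)/6-31G(d)//B3LYP-D3(BJ)/def2-SVP, in electronic energy in the gas phase, lowers the barrier, counted from the separated molecules, by 1.3 kcal/mol. Next come the two levels of the second family. Here going from B3LYP-D3(BJ)/def2-SVP to M06-2X/6-311+G(d,p)//B3LYP-D3(BJ)/def2-SVP, in electronic energy in the gas phase, raises the barrier, counted from the separated molecules, by 5.0 kcal/mol. With the other basis set of that family, going from B3LYP-D3(BJ)/def2-SVP to M06-2X/def2-TZVP//B3LYP-D3(BJ)/def2-SVP, in electronic energy in the gas phase, raises the barrier, counted from the separated molecules, by 7.4 kcal/mol. For the fourth level, going from B3LYP-D3(BJ)/def2-SVP to PBE0-D3(BJ)/def2-TZVP//B3LYP-D3(BJ)/def2-SVP, in electronic energy in the gas phase, raises the barrier, counted from the separated molecules, by 2.8 kcal/mol. For the fifth, going from B3LYP-D3(BJ)/def2-SVP to ωB97M-V/def2-TZVP//B3LYP-D3(BJ)/def2-SVP, in electronic energy in the gas phase, raises the barrier, counted from the separated molecules, by 4.1 kcal/mol.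

Now the barriers themselves, in the same order of levels: keeping the structures of the saddle point and of the minima on both sides as B3LYP-D3(BJ)/def2-SVP gave them, the barrier in electronic energy above the separated molecules in the gas phase is 5.1 kcal/mol at B3LYP-D3(BJ)/def2-SVP, 3.8 kcal/mol at B3LYP-D3(BJ)/6-31G(d), 10.1 kcal/mol at M06-2X/6-311+G(d,p), 12.5 kcal/mol at M06-2X/def2-TZVP, 7.9 kcal/mol at PBE0-D3(BJ)/def2-TZVP and 9.2 kcal/mol at ωB97M-V/def2-TZVP.

How does the energy of the whole step, from the two separate molecules to the ring product, come out at the same levels? At the geometry's own level the computed value is a -38.7 kcal/mol reaction energy in electronic energy between the separate, relaxed molecules of the two sides at B3LYP-D3(BJ)/def2-SVP in the gas phase. The single point with the same functional yields a -42.1 kcal/mol reaction energy in electronic energy between the separate, relaxed molecules of the two sides at B3LYP-D3(BJ)/6-31G(d)//B3LYP-D3(BJ)/def2-SVP in the gas phase. The second family has a -43.8 kcal/mol reaction energy in electronic energy between the separate, relaxed molecules of the two sides at M06-2X/6-311+G(d,p)//B3LYP-D3(BJ)/def2-SVP in the gas phase. Its other member has a -41.0 kcal/mol reaction energy in electronic energy between the separate, relaxed molecules of the two sides at M06-2X/def2-TZVP//B3LYP-D3(BJ)/def2-SVP in the gas phase. Then comes a -41.8 kcal/mol reaction energy in electronic energy between the separate, relaxed molecules of the two sides at PBE0-D3(BJ)/def2-TZVP//B3LYP-D3(BJ)/def2-SVP in the gas phase. The list closes with a -45.2 kcal/mol reaction energy in electronic energy between the separate, relaxed molecules of the two sides at ωB97M-V/def2-TZVP//B3LYP-D3(BJ)/def2-SVP in the gas phase.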